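In `[N-:5]=[N+:8]=[O:4].CO[C:6](C)=[CH2:2]>>CO[C@:6]1(C)[N:5]=[N:8][O:4][CH2:2]1`, C6 carries a methoxy group and a methyl group, and C2, its partner in the double bond, is a methylene end. The other molecule is a chain of three atoms: N5 at one end with a formal negative charge, N8 in the middle with a formal positive charge, and O4 at the other end.

The step drawn here, read from left to right, is a 1,3-dipolar cycloaddition of nitrous oxide to an alkene.

Which atoms gain new partners? Two bonds form: O4-C2 joins the oxygen end to the methylene end, and N5-C6 joins the nitrogen end to the carbon bearing the methoxy group.

What gives way in the drawing? No atom leaves its partner: C2-C6 drops to a single bond, and O4-N8 drops to a single bond.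

What is the product? It is one neutral molecule with a ring of five atoms, running C6, N5, N8, O4, C2, with a double bond between the two nitrogens. C6 now bears four different groups.

Reaction energies are differences between the separate, relaxed molecules of the two sides; both levels are run on one set of geometries, from B3LYP-D3(BJ)/def2-SVP; all energies are electronic energies in the gas phase. The reaction energy of this step is 1.2 kcal/mol at B3LYP/def2-SVP, -3.6 kcal/mol at B3LYP-D3(BJ)/def2-SVP, a shift of -4.8 kcal/mol; the two levels give the reaction energy opposite signs. In this class, with 284 steps counted, the shift has its median at -5.0 kcal/mol; -6.1 kcal/mol to -4.0 kcal/mol holds eight of ten; among those counted, this step lies inside that span. With a further step of this class in hand, take 5.0 kcal/mol off the value at B3LYP/def2-SVP, and the result estimates that step's reaction energy at B3LYP-D3(BJ)/def2-SVP, allowing 1.1 kcal/mol, that span's farthest reach from its median; the margin tells how well the one level can stand in for the other in this class, not how accurate either is. Worked on this step, 1.2 kcal/mol less 5.0 kcal/mol makes -3.8 kcal/mol; the calculation at B3LYP-D3(BJ)/def2-SVP has -3.6 kcal/mol; the two values lie 0.2 kcal/mol apart, inside the margin; the rule aside, 4.8 kcal/mol separates the value at B3LYP/def2-SVP from the value at B3LYP-D3(BJ)/def2-SVP.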